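A: Here is the step: `CN(c1cc[c:1]([I:2])cc1)c1nc(=O)c2ccncc2s1.[Cu:3]<-1(<-[n]2ccccc2-c2cccc[n]12)[N:4]1C(=O)CCC1>>[Cu:3]<-1([c:1]2ccc(cc2)N(c2nc(=O)c3ccncc3s2)C)(<-[n]2ccccc2-c2[n]1cccc2)([N:4]1C(CCC1)=O)[I:2]`. OrbMol v2 (a neural network potential) supplied coordinates and energies. Walk it from the far end for me.

B: At the far end a pyridine ring is fused to a ring holding sulfur, a ring nitrogen and a carbonyl. That fused system carries an amine nitrogen with a methyl group, and the same nitrogen sits on a benzene ring. Para to that nitrogen lies C1, bonded to iodine I2. The two molecules make up one complex at the start. At the start the aryl halide lies beside the complex and is not bound to Cu3, so the barrier holds its whole approach. The walk ends at Cu3. In the starting complex Cu3 holds bipyridine and a deprotonated pyrrolidinone. The ring nitrogen N4 carries the carbonyl carbon of that lactam. In the drawing an arrow marks a bond for which the ligand gives both electrons.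

A: What does the step do?

B: The drawing shows an oxidative addition of an aryl halide to a neutral copper complex. In the drawing Cu3-C1 and Cu3-I2 form while C1-I2 breaks. All three points were computed with paired spins, as a singlet. Only this one step of the cycle was computed.

A: Now tell me the forecast.

B: The forecaster saw the structures, the type of step, the method and a remark on the start, and no number. The forecaster took Cu3 for an electron-rich centre, fed by the neutral bipyridine and above all by the anionic N4, and judged it a competent nucleophile towards the C1-I2 bond. The forecaster reasoned, however, that oxidised copper lay high, and it called the step uphill and the barrier substantial. It read the amino nitrogen on the benzene ring as a donor partly drained by the electron-poor fused rings, which left C1 roughly neutral, while the weak C1-I2 bond and the soft iodide helped. It pictured a concerted saddle point, with Cu3 attacking C1 as I2 slid onto the metal. It placed this saddle late, given an uphill step, with Cu3-C1 almost formed and C1-I2 only partly stretched. It also thought that contact between the arene and the complex at the start added a little to the climb. For the end it weighed strong bonds from copper to carbon and to the amide against the price of oxidation, and against a gas phase that offered no relief to the polar bond to iodide.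

A: What did the calculation find for the breaking bond?

B: At the start C1-I2 is 2.09 Å, at the saddle point 2.43 Å, at the end 3.03 Å. The guess of 2.35 Å for C1-I2 at the saddle point was 0.08 Å too short.

A: And for the new bonds?

B: At the transition state Cu3-C1 is 2.04 Å, at the end 1.90 Å. On Cu3-C1 at the saddle point the forecaster offered 2.02 Å, which is 0.02 Å too short. Cu3-I2 runs from 2.52 Å in the transition structure to 2.48 Å at the end.

A: What about the amide nitrogen and the angles at Cu3?

B: Cu3-N4 is 1.97 Å at the saddle and 1.90 Å at the end. The angle C1-Cu3-I2 is 64° at the saddle point and 87° at the end. At the saddle point the angle N4-Cu3-C1 is 93°, at the end 84°.

A: Then give me the energies.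

B: OrbMol v2 approximates ωB97M-V/def2-TZVPD, and a small network trained at that level on like steps corrected the electronic energies. Zero-point energy is left out of the electronic energies. Barriers are counted from the starting form, in gas-phase electronic energy. The complex makes a climb of 35.8 kcal/mol to the saddle point. The start is one located arrangement of the partners, in one conformer, which need not be the lowest. On the barrier the forecaster gave 23.0 kcal/mol, which is 12.8 kcal/mol too low. The step ends 31.4 kcal/mol above its start. The end sits behind an activation barrier of 4.4 kcal/mol for the way back. For the end minus the start the forecast was 7.0 kcal/mol, 24.4 kcal/mol too low. At the end of this step one nitrogen of the chelating ligand is held only loosely by copper.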